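`O=[C:3]1[O:1][CH2:5][C@H:6]1c1ccccn1>>O=[C:3]=[CH:6]c1ccccn1.[O:1]=[CH2:5]`

`CN(C)C(=O)[C@@H:6]1[CH2:5][O:1][C:3]1=O>>CN(C)C(=O)[CH:6]=[C:3]=O.[CH2:5]=[O:1]`

As drawn, from left to right, either reaction is a [2+2] cycloreversion of a beta-lactone to a ketene and a carbonyl compound.

Notes to self. What stays the same: the 2-pyridyl member and the dimethylcarbamoyl member each start from a four-membered lactone ring, and the ring atoms carry the same labels in both. C3 is the carbonyl carbon, with its exocyclic oxygen; O1 is the ring oxygen, bonded to C3 and C5; C5 is a methylene carbon; C6 is a ring carbon with one hydrogen, bonded to C5 and C3. Two ring bonds break, on opposite sides of the ring: C6-C5 and O1-C3. No new bond joins atoms that were apart. C6-C3 rises to a double bond, and C5-O1 rises to a double bond. The one change is the group on C6, an atom that loses a bond in the reaction. In the 2-pyridyl member it is a pyridine ring, attached to C6 through the ring carbon next to the pyridine nitrogen. In the dimethylcarbamoyl member it is an amide group, attached to C6 through its carbonyl carbon, with two methyl groups on the amide nitrogen. Products: C3 and C6 leave as a ketene, with the group still on C6, and O1 and C5 leave as formaldehyde in both.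

Each structure is the one optimised at B3LYP-D3(BJ)/def2-SVP, whatever the level of its energy; which barrier is the lower is said only for gaps over 1.0 kcal/mol; all barriers here are electronic energies in the gas phase; both members' barriers are counted from the reactant at its lowest located minimum.

At M06-2X/def2-TZVP the barrier is 57.6 kcal/mol for the 2-pyridyl member and 62.8 kcal/mol for the dimethylcarbamoyl member; the 2-pyridyl member's is the lower by 5.2 kcal/mol.

At ωB97M-V/def2-TZVP, the 2-pyridyl member has a barrier of 59.0 kcal/mol and the dimethylcarbamoyl member one of 63.1 kcal/mol: the two lie 4.1 kcal/mol apart, and the 2-pyridyl member has the lower barrier.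

Between M06-2X/def2-TZVP and ωB97M-V/def2-TZVP the two barriers move by +1.4 kcal/mol (the 2-pyridyl member) and +0.3 kcal/mol (the dimethylcarbamoyl member); taken as the dimethylcarbamoyl member's barrier less the 2-pyridyl member's, the gap is +5.2 kcal/mol at M06-2X/def2-TZVP and +4.1 kcal/mol at ωB97M-V/def2-TZVP, a move of 1.1 kcal/mol.

Across 170 counted pairs of 138 reactions in this class, a barrier's move has a median size of 0.6 kcal/mol, a gap's move one of 0.5 kcal/mol, and eight of ten gaps move by no more than 0.9 kcal/mol; the order that is called at M06-2X/def2-TZVP, in 134 pairs, stands at ωB97M-V/def2-TZVP in 115, is turned round in none and is too close to call in 19; this pair is among those counted.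

For a further pair of this class, the gap at M06-2X/def2-TZVP stands for the gap at ωB97M-V/def2-TZVP, give or take 0.9 kcal/mol in eight cases of ten; the barriers themselves move somewhat further: 0.6 kcal/mol in the median against 0.5 kcal/mol, less than twice as far; none of these numbers says how accurate either level is.

This pair's gap moves by 1.1 kcal/mol, beyond the allowance of 0.9 kcal/mol; the pair's order holds: the 2-pyridyl member has the lower barrier at M06-2X/def2-TZVP and at ωB97M-V/def2-TZVP.

How often such an estimate holds was counted on some computed cases of the class; for further cases it may hold less often.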